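Structures first: `CC(=O)O/[C:5](=[CH:3]/[CH-:2][N+:4](C)=[CH2:7])[CH3:9]>>CC(=O)O[C:5](/[CH:3]=[CH:2]\[N:4](C)[CH3:7])=[CH2:9]`. C5 carries the ester group through its oxygen, a methyl group (C9, the carbon that holds H9) and a double bond to C3. C3 is joined to C2, which bears the formal negative charge. C2 is bonded to N4, which bears the formal positive charge. N4 has its own methyl group and a double bond to C7, a methylene end with two hydrogens. Reading across to the product, H9 has moved from C9 to C7, so H9-C7 forms and H9-C9 breaks. The drawing also shows changes along the chain: C9-C5 rises to a double bond, C5-C3 drops to a single bond, C3-C2 rises to a double bond and N4-C7 drops to a single bond. Neither formal charge remains in the product.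

As drawn, from left to right, this step is a [1,6] shift of hydrogen from a methyl group, cis to the dipole on the far carbon of the vinyl group, to the methylene end of a vinyl azomethine ylide, giving an N-methyl-1-aminodiene.

The saddle point and the minima on both sides were optimised at B3LYP-D3(BJ)/def2-SVP in gas phase. The levels M06-2X/6-311+G(d,p), ωB97M-V/def2-TZVP and ωB97X-D/def2-TZVP are single points on those structures. What does each of them do to the barrier from the geometry's own level? How high is the barrier at each level?

Unless something else is named, an energy here is an electronic energy at B3LYP-D3(BJ)/def2-SVP in the gas phase and a barrier is counted from the minimum at the reactant end of the path. Taking the levels one functional after another, from B3LYP-D3(BJ)/def2-SVP to M06-2X/6-311+G(d,p)//B3LYP-D3(BJ)/def2-SVP the barrier, counted from the minimum at the reactant end of the path, rises by 3.0 kcal/mol; both barriers are in electronic energy in the gas phase. Next in line, from B3LYP-D3(BJ)/def2-SVP to ωB97M-V/def2-TZVP//B3LYP-D3(BJ)/def2-SVP the barrier, counted from the minimum at the reactant end of the path, rises by 3.3 kcal/mol; both barriers are in electronic energy in the gas phase. For the third single point, from B3LYP-D3(BJ)/def2-SVP to ωB97X-D/def2-TZVP//B3LYP-D3(BJ)/def2-SVP the barrier, counted from the minimum at the reactant end of the path, rises by 2.5 kcal/mol; both barriers are in electronic energy in the gas phase.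

Now the barriers themselves. One set of structures, the saddle point and the minima on both sides as optimised at B3LYP-D3(BJ)/def2-SVP, gives a barrier in electronic energy above the minimum at the reactant end of the path in the gas phase of 3.6 kcal/mol at B3LYP-D3(BJ)/def2-SVP, 6.6 kcal/mol at M06-2X/6-311+G(d,p), 6.9 kcal/mol at ωB97M-V/def2-TZVP and 6.1 kcal/mol at ωB97X-D/def2-TZVP.

Next question for these notes: what reaction energy goes with each level, between `C=[N+](C)[CH-]/C=C(\C)OC(C)=O` and `C=C(/C=C\N(C)C)OC(C)=O`? The step comes with a -23.3 kcal/mol reaction energy in electronic energy between the minima at the two ends of the path at B3LYP-D3(BJ)/def2-SVP in the gas phase. Then, in the same order as before, there is a -24.7 kcal/mol reaction energy in electronic energy between the minima at the two ends of the path at M06-2X/6-311+G(d,p)//B3LYP-D3(BJ)/def2-SVP in the gas phase. Next comes a -25.9 kcal/mol reaction energy in electronic energy between the minima at the two ends of the path at ωB97M-V/def2-TZVP//B3LYP-D3(BJ)/def2-SVP in the gas phase. The third single point brings a -25.2 kcal/mol reaction energy in electronic energy between the minima at the two ends of the path at ωB97X-D/def2-TZVP//B3LYP-D3(BJ)/def2-SVP in the gas phase.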